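The forecaster thought of two unsymmetrical partners on seeing the structures. We write them on the board as the step stands: `C/[N+:6]([CH2-:1])=[CH:2]\C.COC(=O)C[C:3]#[C:8]C>>COC(=O)C[C:3]1=[C:8](C)[C@@H:2](C)[N:6](C)[CH2:1]1`. The step drawn here, read from left to right, is a 1,3-dipolar cycloaddition of an azomethine ylide to an alkyne. Partner A is `[CH2-:1]/[N+:6](C)=[CH:2]/C`, which bears C1, C2 and N6, and partner B is `C[C:8]#[C:3]CC(=O)OC`, which bears C3 and C8.

Let us read the drawing slowly. C1 is a bare methylene end on N6, and C2, double-bonded to N6, carries a methyl group. On the alkyne, C3 carries the methylene that links to the ester group, and C8 carries a methyl group. C1-C3 and C2-C8 are the two new bonds. They close a five-membered ring through N6, C2-N6 drops to a single bond, and the product keeps a double bond between C3 and C8.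

Now we follow the forecaster. The forecaster reasoned that C1 would carry the larger share of the negative charge of partner A. It reasoned that C3 would be the slightly more accepting alkyne carbon. The forecaster concluded that C1-C3 should be clearly more advanced at the saddle point, and that C2-C8 would trail, with two methyl-bearing centres having to approach each other. The forecaster argued that a strongly exothermic closure should place the transition state early, with both forming bonds still long. It pictured C1-C3 as the shorter of the two. The forecaster judged that an ester out of conjugation with the alkyne would give a moderate electronic drive. The forecaster guessed its barrier from that drive and from the reactivity of the dipole.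

So we turn to the saddle point itself. The optimised structure carries a single imaginary frequency of 259i cm-1, and the path runs in one stage. Take the pair of carbons that carry the methyl groups: here the calculation has a C2-C8 distance of 2.55 Å at the transition state. The forecast of 2.42 Å for C2-C8 was 0.13 Å too short, which counts as a hit. The other pair of carbons shows a C1-C3 distance of 2.50 Å. The forecast of 2.22 Å for C1-C3 was 0.28 Å too short. In the finished ring we meet a C2-C8 distance of 1.53 Å at the product end of the path and a C1-C3 distance of 1.52 Å.

How far have the bonds come at the saddle point? By bond order is meant the Wiberg bond order in the IAO basis, by charge the IAO charge, at B3LYP-D3(BJ)/def2-SVP. On the board we now write C2-C8 with a bond order of 0.18 at the transition state and C1-C3 with a bond order of 0.20. On average the two forming bonds stand at 18% of their change in bond order. C1-C3 and C2-C8 are about equally far along at the transition state, and the calculation assigns a synchronicity of 0.97 at the transition state. The two bonds are more evenly advanced than the forecaster expected when it put C1-C3 clearly ahead. Among the bonds already present we find C2-N6 with a bond order of 1.35 at the transition state, C1-N6 with a bond order of 1.31 and C8-C3 with a bond order of 2.58. The blind forecast that the transition state would be early holds: the saddle point is early.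

Charge moves between the partners as well: partner A has given up 0.13 e of charge at the transition state, and partner B has taken up 0.13 e of charge at the transition state.

Now we come to the energies, and we fix the convention: the level is M06-2X/def2-TZVP//B3LYP-D3(BJ)/def2-SVP in the gas phase, the energies are given in free energy (harmonic, 1 M) and a barrier is counted from the complex of the two partners, unless something else is named. We begin with what the partners pay for their shapes. Partner A pays 4.3 kcal/mol of electronic energy to distort partner A into its transition-state shape at B3LYP-D3(BJ)/def2-SVP in the gas phase. Partner B pays 7.8 kcal/mol of electronic energy to distort partner B into its transition-state shape at B3LYP-D3(BJ)/def2-SVP in the gas phase. Across the gap between them we then have an electronic interaction energy of -16.7 kcal/mol between the two distorted partners at the transition state at B3LYP-D3(BJ)/def2-SVP in the gas phase. The closure of the whole ring comes with a reaction energy that comes to -69.4 kcal/mol in free energy (harmonic, 1 M) between the minima at the two ends of the path at M06-2X/def2-TZVP//B3LYP-D3(BJ)/def2-SVP in the gas phase.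

One question remains on the board: how high is the saddle point? The calculation gives a barrier of 8.2 kcal/mol in free energy (harmonic, 1 M) above the complex of the two partners at M06-2X/def2-TZVP//B3LYP-D3(BJ)/def2-SVP in the gas phase. The blind forecast of 21.0 kcal/mol for the barrier in free energy (harmonic, 1 M) above the complex of the two partners at M06-2X/def2-TZVP//B3LYP-D3(BJ)/def2-SVP in the gas phase was 12.8 kcal/mol too high.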